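What could the forecaster see? Only the drawn molecules, the list of bonds that change, the method and the medium. No geometry, no energy, no bond order. I start from the same place.

The molecules are `C[C:7]1=[N:8][CH:2]1C` and `[CH4:1]`, and the product is `C/[CH:2]=[N:8]/[CH:7](C)[CH3:1]`. I name them at once: partner A is `[CH4:1]`, which bears C1 and H1, and partner B is `C[C:7]1=[N:8][CH:2]1C`, which bears C2, C7 and N8. The ring of partner B has three members, C7, N8 and C2. I go through the bonds. C7-H1 forms. C7-C1 forms. C1-H1 breaks. C7-C2 breaks, and with that the ring is open. C7-N8 drops to a single bond. C2-N8 rises to a double bond. So one ring carbon goes in between a carbon and a hydrogen of the other molecule, and an open chain comes out.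

Now the forecast. The forecaster pictured C7 as a carbene-like centre that would be unmasked as the ring opens. The forecaster thought of the other molecule as the least willing partner for such an insertion, since its carbon-hydrogen bond should be strong and unpolarised. The forecaster reasoned that nothing next to that bond could steady charge or radical character on the way. Help from the ring side was expected to be limited, because the nitrogen would have to shift its double bond while the centre develops. From this the forecaster concluded that the barrier should lie above those of ordinary ring openings. On geometry, the forecaster reasoned that C1-H1 should be stretched yet still partly intact, since the hydrogen would be moving to a carbon still bound in the ring. The forecaster expected C7-C2 to be considerably elongated, so that C7 would be partly freed. The forecaster judged the demands on both molecules to be alike, so the transition state should sit in the middle of the path.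

I turn to the optimised saddle point, bond by bond. I take the bond to hydrogen in partner A. It starts from a C1-H1 distance of 1.10 Å at the reactant end of the path, and the saddle point has a C1-H1 distance of 1.47 Å at the transition state. On this length, the forecast of 1.35 Å for C1-H1 came out 0.12 Å too short, which counts as a hit. Next the ring bond. Here I find a C7-C2 distance of 1.45 Å at the reactant end of the path and then a C7-C2 distance of 1.57 Å at the transition state. The forecast of 2.00 Å for C7-C2 came out 0.43 Å too long. The two new bonds complete the geometry, with a C7-H1 distance of 1.21 Å and a C7-C1 distance of 1.83 Å.

How far has each bond come? I need a convention: by bond order is meant the Wiberg bond order in the IAO basis, by charge the IAO charge, at B3LYP-D3(BJ)/def2-SVP. For the breaking pair, C1-H1 stands at 73% of its change in bond order at the transition state, while C7-C2 stands at 28% of its change in bond order. For the forming pair, C7-H1 stands at 50% of its change in bond order, and C7-C1 stands at 54% of its change in bond order. Over the whole set, the four forming and breaking bonds have made 51% of their change in bond order on average. As to where the saddle point lies, the blind forecast that the transition state would be central holds: the saddle point is central.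

What does it cost each molecule to reach that shape? Energies come in now, and I fix the terms: energies are given in electronic energy at ωB97M-V/def2-TZVP//B3LYP-D3(BJ)/def2-SVP in the gas phase, unless something else is named, and a barrier is counted from the complex of the two partners. The split of the climb comes next: the 37.6 kcal/mol of electronic energy to distort partner A, the 35.4 kcal/mol of electronic energy to distort partner B and the electronic interaction energy of 2.5 kcal/mol between them add up to the barrier of 75.5 kcal/mol in electronic energy above the separated molecules at B3LYP-D3(BJ)/def2-SVP in the gas phase.

Where does the path end? The calculation finds a reaction energy in electronic energy between the minima at the two ends of the path at ωB97M-V/def2-TZVP//B3LYP-D3(BJ)/def2-SVP in the gas phase that comes to -33.8 kcal/mol.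

One question is left: how high is the climb from the complex? The answer is a barrier in electronic energy above the complex of the two partners at ωB97M-V/def2-TZVP//B3LYP-D3(BJ)/def2-SVP in the gas phase that comes to 78.5 kcal/mol. Against that number, the blind forecast of 62.0 kcal/mol for the barrier in electronic energy above the complex of the two partners at ωB97M-V/def2-TZVP//B3LYP-D3(BJ)/def2-SVP in the gas phase came out 16.5 kcal/mol too low.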